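Let us put the two molecules on the board, `C[CH:1]([C:5]#N)[CH:8](C)[NH2:9]` for the methyl member and `C[CH:8]([NH2:9])[CH2:1][C:5]#N` for the hydrogen member. In each we see a cyano group on C1 and an amino group on C8, C1 and C8 are bonded to each other, and C8 carries a methyl group. One group differs, and it stands on C1: the methyl member has a methyl group there where the hydrogen member has a hydrogen.

Now we write out the step for each, `C[CH:1]([C:5]#N)[CH:8](C)[NH2:9]>>C/[CH:1]=[CH:8]/C.N#[C:5][NH2:9]` and `C[CH:8]([NH2:9])[CH2:1][C:5]#N>>C[CH:8]=[CH2:1].N#[C:5][NH2:9]`. We read off that N9-C5 forms, C1-C5 breaks, C8-N9 breaks, and C8-C1 rises to a double bond. The cyano group passes from C1 to N9, and what leaves is `N#[C:5][NH2:9]` beside the alkene, `C/[CH:1]=[CH:8]/C` in one member and `[CH2:1]=[CH:8]C` in the other. The reacting atoms C1, C5, N9 and C8 form a ring of four atoms at the transition state. The group we have changed stands directly on an atom of that ring.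

The forecaster reasoned that a methyl group on C1 would mildly disfavour negative charge building on that carbon. The methyl would also turn a terminal alkene into an internal one. The forecaster judged that this should stabilise the forming double bond, and that the effect would outweigh the charge argument. The forecaster expected the methyl member to have the lower barrier. The forecaster guessed a size for the gap as well.

Barriers are counted from the minimum at the reactant end of the path; unless something else is named they are given in electronic energy, in the gas phase, at ωB97M-V/def2-TZVP//B3LYP-D3(BJ)/def2-SVP. On the direction of the effect, the blind forecast that the methyl member would have the lower barrier holds: the barrier in electronic energy above the minimum at the reactant end of the path at ωB97M-V/def2-TZVP//B3LYP-D3(BJ)/def2-SVP in the gas phase for the hydrogen member, 82.6 kcal/mol, is higher than that for the methyl member, 80.1 kcal/mol. The blind forecast of 1.5 kcal/mol for the gap by which the methyl member would lie below the other, both barriers taken in electronic energy above the minimum at the reactant end of the path at ωB97M-V/def2-TZVP//B3LYP-D3(BJ)/def2-SVP in the gas phase, came out 1.0 kcal/mol too small, which counts as a hit. In the calculation, the barrier in electronic energy above the minimum at the reactant end of the path at ωB97M-V/def2-TZVP//B3LYP-D3(BJ)/def2-SVP in the gas phase of the methyl member lies 2.5 kcal/mol below that of the hydrogen member.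

How far has each bond come at the two transition states? By bond order is meant the Wiberg bond order in the IAO basis, by charge the IAO charge, at B3LYP-D3(BJ)/def2-SVP. The methyl group stands at one end of C1-C5, the bond we ask about now. At the transition state of the methyl member, N9-C5 is further along than C1-C5, and at the transition state of the methyl member, C1-C5 is less advanced than C8-N9. N9-C5 is further along than C1-C5 at the transition state of the hydrogen member, and at the transition state of the hydrogen member, C8-N9 is further along than C1-C5.

Next we set the two members side by side. The two members are about the same in the mean share of their change in bond order that the three forming and breaking bonds have made, the charge on C5, the charge on C8, the charge on N9 and the synchronicity, all at the transition state. The transition state is central in both members. We go back to C1, the atom that carries the new group. The charge on C1 at the transition state of the hydrogen member, -0.33 e, is more negative than that at the transition state of the methyl member, -0.17 e.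

Where does the step end? The reaction energy in electronic energy between the minima at the two ends of the path at ωB97M-V/def2-TZVP//B3LYP-D3(BJ)/def2-SVP in the gas phase for the hydrogen member, 21.5 kcal/mol, is higher than that for the methyl member, 18.7 kcal/mol.

One more pair of barriers belongs on the board. The hydrogen member shows a barrier of 74.1 kcal/mol in electronic energy above the minimum at the reactant end of the path at B3LYP-D3(BJ)/def2-SVP in the gas phase for the hydrogen member. The methyl member shows a barrier of 71.3 kcal/mol in electronic energy above the minimum at the reactant end of the path at B3LYP-D3(BJ)/def2-SVP in the gas phase for the methyl member.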